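In the step `c1coc(-c2c[cH:11][cH:3][cH:7][c:8]2[O:1][CH2:10][CH:4]=[CH2:2])n1>>C1=C(c2ncco2)[C:8](=[O:1])[C@@H:7]([CH2:2][CH:4]=[CH2:10])[CH:3]=[CH:11]1`, the bond C7-C2 has to be made and the bond O1-C10 has to be broken. On the left side, O1 links the ring carbon C8 to the methylene carbon C10 of an allyl chain, whose double bond runs from C4 to the terminal carbon C2. C7 is a ring carbon bonded to C8 and carrying hydrogen, and the oxazole ring stands on the other ring neighbour of C8. On the right side, O1 is a carbonyl oxygen on C8, and C7 carries a hydrogen and the allyl chain, now attached through C2. In the same step, C8-O1 rises to a double bond, C10-C4 rises to a double bond and C4-C2 drops to a single bond. The allyl chain has thus changed the end by which it is held.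

The step drawn here, read from left to right, is a Claisen-type [3,3]-sigmatropic rearrangement of an allyl vinyl or allyl aryl ether, sulfide or amine. At the saddle point, six of the labelled atoms form a ring, and the shape of that ring is a boat: they lie roughly as in the boat form of cyclohexane, not as in its chair form.

How high is this saddle point above the reactant? And is that height one number, or several, once the method of evaluating the energy or the surrounding medium is exchanged? The word barrier needs a definition before any answer can be given. Unless something else is named, an energy here is an electronic energy at ωB97M-V/def2-TZVP on geometries from B3LYP-D3(BJ)/def2-SVP in the gas phase and a barrier is counted from the reactant at its lowest located minimum. The calculation assigns the step a 44.4 kcal/mol barrier at ωB97M-V/def2-TZVP//B3LYP-D3(BJ)/def2-SVP in the gas phase, in electronic energy, above the reactant at its lowest located minimum.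

What happens to that figure when only the method of evaluating the energy is exchanged? Across the methods in the calculation, keeping the structures of the saddle point and of the minima on both sides as B3LYP-D3(BJ)/def2-SVP gave them, the barrier in electronic energy above the reactant at its lowest located minimum in the gas phase is 37.2 kcal/mol at B3LYP-D3(BJ)/def2-SVP, 34.8 kcal/mol at B3LYP-D3(BJ)/def2-TZVP, 45.8 kcal/mol at M06-2X/def2-TZVP, 43.7 kcal/mol at ωB97X-D/def2-TZVP and 44.4 kcal/mol at ωB97M-V/def2-TZVP. Each of these can also be read against the level that supplied the geometries. Read that way, going from B3LYP-D3(BJ)/def2-SVP to B3LYP-D3(BJ)/def2-TZVP//B3LYP-D3(BJ)/def2-SVP, in electronic energy in the gas phase, lowers the barrier, counted from the reactant at its lowest located minimum, by 2.4 kcal/mol. Likewise, going from B3LYP-D3(BJ)/def2-SVP to M06-2X/def2-TZVP//B3LYP-D3(BJ)/def2-SVP, in electronic energy in the gas phase, raises the barrier, counted from the reactant at its lowest located minimum, by 8.6 kcal/mol. For the remaining comparison, going from B3LYP-D3(BJ)/def2-SVP to ωB97X-D/def2-TZVP//B3LYP-D3(BJ)/def2-SVP, in electronic energy in the gas phase, raises the barrier, counted from the reactant at its lowest located minimum, by 6.5 kcal/mol.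

There remains the medium. How far does a continuum around the molecule move the same saddle point, and does the answer depend on the model or on the solvent named? The calculation tries two continuum models in each of two solvents. Taking the first solvent, at B3LYP-D3(BJ)/def2-SVP, in electronic energy, a conductor-like polarizable continuum model of acetonitrile in place of the gas phase lowers the barrier, counted from the reactant at its lowest located minimum, by 2.4 kcal/mol. With its second model, at B3LYP-D3(BJ)/def2-SVP, in electronic energy, the SMD (solvation model based on density) continuum model of acetonitrile in place of the gas phase lowers the barrier, counted from the reactant at its lowest located minimum, by 1.6 kcal/mol. Turning to the other solvent, at B3LYP-D3(BJ)/def2-SVP, in electronic energy, a conductor-like polarizable continuum model of toluene in place of the gas phase lowers the barrier, counted from the reactant at its lowest located minimum, by 1.3 kcal/mol. With its second model, at B3LYP-D3(BJ)/def2-SVP, in electronic energy, the SMD (solvation model based on density) continuum model of toluene in place of the gas phase moves the barrier, counted from the reactant at its lowest located minimum, by 0.8 kcal/mol: the two values count as about the same.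

Where does the step lead? The path ends with a 9.9 kcal/mol reaction energy at ωB97M-V/def2-TZVP//B3LYP-D3(BJ)/def2-SVP in the gas phase, in electronic energy, between the minima at the two ends of the path. The same minima have an 11.4 kcal/mol reaction energy at B3LYP-D3(BJ)/def2-SVP in the gas phase, in electronic energy, between the minima at the two ends of the path.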